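I start with the bonds in `O=[C:3]1[CH:2]=[CH:4][C@H:6]1Cc1ccccc1>>O=[C:3]=[CH:2]/[CH:4]=[CH:6]\Cc1ccccc1`. C3-C6 breaks. C3-C2 rises to a double bond. C4-C6 rises to a double bond. C2-C4 drops to a single bond. The drawn ring has four atoms, and the benzyl group stands on one of its carbons. On the right, the chain is open and carries a carbon-oxygen double bond at its end.

The step drawn here, read from left to right, is an electrocyclic ring opening of a cyclobutenone to a vinylketene.

Now I ask what is open. How high is the saddle point between these two structures? Which number do I get when I change the kind of energy? What happens to it when I change the level or the medium?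

I fix the convention before any energy: unless something else is named, an energy here is an electronic energy at ωB97M-V/def2-TZVP on geometries from B3LYP-D3(BJ)/def2-SVP in the gas phase, and a barrier is counted from the reactant at its lowest located minimum. For the bare electronic energy, the calculation finds a 32.0 kcal/mol barrier in electronic energy above the reactant at its lowest located minimum at ωB97M-V/def2-TZVP//B3LYP-D3(BJ)/def2-SVP in the gas phase.

I move to the next kind of energy and keep the same saddle point. With vibrations at zero point, I write down a 30.3 kcal/mol barrier in electronic energy with zero-point energy above the reactant at its lowest located minimum at ωB97M-V/def2-TZVP//B3LYP-D3(BJ)/def2-SVP in the gas phase. Thermal terms take me to a 30.4 kcal/mol barrier in enthalpy above the reactant at its lowest located minimum at ωB97M-V/def2-TZVP//B3LYP-D3(BJ)/def2-SVP in the gas phase.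

The next kind is the quantity that enters the rate constant: the cost of reaching the saddle point at fixed temperature and pressure.

Here I have a 29.6 kcal/mol barrier in free energy (harmonic, 1 atm) above the reactant at its lowest located minimum at ωB97M-V/def2-TZVP//B3LYP-D3(BJ)/def2-SVP in the gas phase. I change the standard state and note a 29.6 kcal/mol barrier in free energy (harmonic, 1 M) above the reactant at its lowest located minimum at ωB97M-V/def2-TZVP//B3LYP-D3(BJ)/def2-SVP in the gas phase. Now I treat the low modes differently, which brings me to a 29.9 kcal/mol barrier in free energy (low modes after Grimme, 1 atm) above the reactant at its lowest located minimum at ωB97M-V/def2-TZVP//B3LYP-D3(BJ)/def2-SVP in the gas phase. The standard state changes once more, and I note a 29.9 kcal/mol barrier in free energy (low modes after Grimme, 1 M) above the reactant at its lowest located minimum at ωB97M-V/def2-TZVP//B3LYP-D3(BJ)/def2-SVP in the gas phase.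

I check these kinds on the geometry's own level as well. There, going from electronic energy to electronic energy with zero-point energy at B3LYP-D3(BJ)/def2-SVP in the gas phase lowers the barrier, counted from the reactant at its lowest located minimum, by 1.7 kcal/mol. For the next kind, going from electronic energy to enthalpy at B3LYP-D3(BJ)/def2-SVP in the gas phase lowers the barrier, counted from the reactant at its lowest located minimum, by 1.6 kcal/mol. I do the same for the free energy: going from electronic energy to free energy (harmonic, 1 atm) at B3LYP-D3(BJ)/def2-SVP in the gas phase lowers the barrier, counted from the reactant at its lowest located minimum, by 2.4 kcal/mol. With the low modes treated apart, going from electronic energy to free energy (low modes after Grimme, 1 atm) at B3LYP-D3(BJ)/def2-SVP in the gas phase lowers the barrier, counted from the reactant at its lowest located minimum, by 2.1 kcal/mol.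

Next I hold the geometries still and change the level. Side by side, with the saddle point and the minima on both sides kept as optimised at B3LYP-D3(BJ)/def2-SVP, the barrier in electronic energy above the reactant at its lowest located minimum in the gas phase comes to 29.2 kcal/mol at B3LYP-D3(BJ)/def2-SVP, 28.2 kcal/mol at B3LYP/6-31G(d), 27.4 kcal/mol at B3LYP-D3(BJ)/def2-TZVP, 32.7 kcal/mol at M06-2X/6-31G(d) and 32.0 kcal/mol at ωB97M-V/def2-TZVP. Against the geometry's own level, in electronic energy in the gas phase, the change from B3LYP-D3(BJ)/def2-SVP to B3LYP-D3(BJ)/def2-TZVP//B3LYP-D3(BJ)/def2-SVP lowers the barrier, counted from the reactant at its lowest located minimum, by 1.8 kcal/mol. For the other functional I compare, in electronic energy in the gas phase, the change from B3LYP-D3(BJ)/def2-SVP to M06-2X/6-31G(d)//B3LYP-D3(BJ)/def2-SVP raises the barrier, counted from the reactant at its lowest located minimum, by 3.5 kcal/mol.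

The medium is my last variable, and I take four cases. I begin with this one: going from the gas phase to a conductor-like polarizable continuum model of acetonitrile at B3LYP-D3(BJ)/def2-SVP, in electronic energy, raises the barrier, counted from the reactant at its lowest located minimum, by 1.4 kcal/mol. Beside it, going from the gas phase to the SMD (solvation model based on density) continuum model of acetonitrile at B3LYP-D3(BJ)/def2-SVP, in electronic energy, raises the barrier, counted from the reactant at its lowest located minimum, by 1.5 kcal/mol. I turn to the other solvent now. Here, going from the gas phase to a conductor-like polarizable continuum model of toluene at B3LYP-D3(BJ)/def2-SVP, in electronic energy, moves the barrier, counted from the reactant at its lowest located minimum, by 0.8 kcal/mol, which counts as about the same. Then, going from the gas phase to the SMD (solvation model based on density) continuum model of toluene at B3LYP-D3(BJ)/def2-SVP, in electronic energy, moves the barrier, counted from the reactant at its lowest located minimum, by 0.8 kcal/mol, which counts as about the same.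

Where does the step lead?

The opening has a -4.4 kcal/mol reaction energy in electronic energy between the minima at the two ends of the path at B3LYP-D3(BJ)/def2-SVP in the gas phase.

It has a -1.4 kcal/mol reaction energy in electronic energy between the minima at the two ends of the path at ωB97M-V/def2-TZVP//B3LYP-D3(BJ)/def2-SVP in the gas phase.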